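Student: If I quote a barrier for this formyl shift, how does the number depend on the level at which it was obtained?

Tutor: Let us begin with the molecule itself, `C/[CH:6]=[CH:8]\[C:7](C)(N)[CH:9]=O`. C7 is a carbon with four different neighbours: a methyl group, an amino group, the aldehyde carbon C9, and the alkene carbon C8. C8 is doubly bonded to C6, and C6 carries a methyl group and a hydrogen. C9 is the carbon of the formyl group, with its oxygen and its hydrogen.

Now look at the product, `C[CH:6]([CH:9]=O)/[CH:8]=[C:7](/C)N`. The formyl group sits on C6. The bond C7-C9 breaks, and the bond C6-C9 forms. C6-C8 drops to a single bond, and C7-C8 rises to a double bond, so the amino group and the methyl group of C7 now stand on an alkene carbon. The whole step is `C/[CH:6]=[CH:8]\[C:7](C)(N)[CH:9]=O>>C[CH:6]([CH:9]=O)/[CH:8]=[C:7](/C)N`. The formyl carbon travels from one end of the three-carbon unit C7, C8, C6 to the other end, and at the saddle point the reacting atoms C6, C8, C7 and C9 form a ring of four atoms.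

The saddle point and the minima on both sides of it were optimised at B3LYP-D3(BJ)/def2-SVP in the gas phase. Every other level here is a single point on those structures. A word on conventions, which we need from here on: unless something else is named, an energy here is an electronic energy at B3LYP-D3(BJ)/def2-SVP in the gas phase, and a barrier is counted from the minimum at the reactant end of the path.

What is open, then? What does leaving out the dispersion term do to the height of this barrier? What does each of the two levels with another functional and another basis set do to it? How high is the barrier at each level?

The shifts come ahead of the heights. We start with the level that shares its basis set with the optimisation: going from B3LYP-D3(BJ)/def2-SVP to B3LYP/def2-SVP//B3LYP-D3(BJ)/def2-SVP, in electronic energy in the gas phase, moves the barrier, counted from the minimum at the reactant end of the path, by 0.1 kcal/mol, which counts as about the same. Next is the level with a Minnesota functional: going from B3LYP-D3(BJ)/def2-SVP to M06-2X/def2-TZVP//B3LYP-D3(BJ)/def2-SVP, in electronic energy in the gas phase, raises the barrier, counted from the minimum at the reactant end of the path, by 4.7 kcal/mol. For the remaining level, going from B3LYP-D3(BJ)/def2-SVP to ωB97M-V/def2-TZVP//B3LYP-D3(BJ)/def2-SVP, in electronic energy in the gas phase, raises the barrier, counted from the minimum at the reactant end of the path, by 7.4 kcal/mol.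

Now the heights themselves, in that same order of levels. For the formyl shift, keeping the structures of the saddle point and of the minima on both sides as B3LYP-D3(BJ)/def2-SVP gave them, the barrier in electronic energy above the minimum at the reactant end of the path in the gas phase is 43.7 kcal/mol at B3LYP-D3(BJ)/def2-SVP, 43.6 kcal/mol at B3LYP/def2-SVP, 48.4 kcal/mol at M06-2X/def2-TZVP and 51.1 kcal/mol at ωB97M-V/def2-TZVP.

You also asked nothing yet about the two ends of the path, but a barrier is usually quoted beside a reaction energy. The optimisation's own level yields a reaction energy of -8.5 kcal/mol in electronic energy between the minima at the two ends of the path at B3LYP-D3(BJ)/def2-SVP in the gas phase. With the dispersion term left out, the result is a reaction energy of -9.3 kcal/mol in electronic energy between the minima at the two ends of the path at B3LYP/def2-SVP//B3LYP-D3(BJ)/def2-SVP in the gas phase. The third level in our order returns a reaction energy of -7.4 kcal/mol in electronic energy between the minima at the two ends of the path at M06-2X/def2-TZVP//B3LYP-D3(BJ)/def2-SVP in the gas phase. The fourth comes out with a reaction energy of -7.2 kcal/mol in electronic energy between the minima at the two ends of the path at ωB97M-V/def2-TZVP//B3LYP-D3(BJ)/def2-SVP in the gas phase.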